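How high does the saddle point of this step stand against the molecules that enter it?

The step as drawn is `C1C[C:4](=[O+:1][O-:6])C1.CCC(C)(C)[SH:3]>>CCC(C)(C)[S:3][C:4]1([O:1][OH:6])CCC1`. The step drawn here, read from left to right, is an addition of the S-H bond of a single thiol molecule across a carbonyl oxide, computed in the gas phase. Partner A is `[O-:6][O+:1]=[C:4]1CCC1`, which bears O1, C4 and O6, and partner B is `CCC(C)(C)[SH:3]`, which bears H3 and S3.

Partner A carries a four-membered carbon ring. One ring carbon, C4, is doubly bonded to O1, and O1 is joined to O6; O1 bears the formal positive charge and O6 the formal negative one. Partner B has H3 on S3, and S3 stands on a carbon that also bears two methyl groups and an ethyl group. Reading across the arrow, two bonds form, C4-S3 and O6-H3, and one breaks, S3-H3. C4-O1 drops to a single bond. In the product, C4 holds S3 and O1, and O6 holds the former H3.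

Bond orders and charges will be needed, and the bond orders are of Wiberg's kind, in the IAO basis and the charges are IAO charges, at B3LYP-D3(BJ)/def2-SVP. What has to be known? How long are the three bonds at the saddle point, how far has each come, do the two bonds at H3 change as one, which partner gives electrons, and what does the bending cost?

Take the lengths. The optimised structure has C4-S3 at 2.66 Å and O6-H3 at 1.57 Å and S3-H3 at 1.45 Å at the transition state. For scale, the ends of the path carry S3-H3 measuring 1.37 Å at the reactant end of the path, C4-S3 measuring 1.85 Å at the product end of the path and O6-H3 measuring 0.98 Å.

How far is that in bond order? On average the three forming and breaking bonds stand at 20% of their change in bond order at the transition state, and the transition state is early.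

What of H3, caught between S3 and O6? Along the path O6-H3 and S3-H3 change together, and O6-H3 and S3-H3 are about equally far along at the transition state. And the path as a whole? Along the path the bonds change in one stage.

Which partner gives electrons? Partner B has given up 0.03 e of charge at the transition state, and partner A has taken up 0.03 e of charge at the transition state.

Energies enter at this point, and the level is ωB97M-V/def2-TZVP//B3LYP-D3(BJ)/def2-SVP in the gas phase, the energies are given in enthalpy and a barrier is counted from the separated molecules, unless something else is named. For the frontier orbitals, the gap from the HOMO of partner B to the LUMO of partner A at B3LYP-D3(BJ)/def2-SVP, 4.4 eV, is smaller than the gap from the HOMO of partner A to the LUMO of partner B at B3LYP-D3(BJ)/def2-SVP, 6.6 eV.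

What does it cost to bend each partner into shape? Here the electronic distortion energy of partner B at B3LYP-D3(BJ)/def2-SVP in the gas phase, 3.4 kcal/mol, is smaller than that of partner A, 7.0 kcal/mol. Opposite that cost stands an electronic interaction energy of -22.0 kcal/mol between the two distorted partners at the transition state at B3LYP-D3(BJ)/def2-SVP in the gas phase.

How high, then, is the step? The calculation gives a barrier that comes to -5.2 kcal/mol above the separated molecules, in enthalpy at ωB97M-V/def2-TZVP//B3LYP-D3(BJ)/def2-SVP in the gas phase, beside a barrier that comes to 2.6 kcal/mol above the complex of the two partners, in enthalpy at ωB97M-V/def2-TZVP//B3LYP-D3(BJ)/def2-SVP in the gas phase. The minus sign means that the saddle point lies below the separated molecules, which first bind to a complex 7.8 kcal/mol below them.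

And where does the step end? It closes with a reaction energy that comes to -43.4 kcal/mol between the separate, relaxed molecules of the two sides, in enthalpy at ωB97M-V/def2-TZVP//B3LYP-D3(BJ)/def2-SVP in the gas phase.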